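One position varies, and I start there. It is the group on the methylene carbon of the alkyne. Five groups are tried on that carbon: ethoxy, oxazol-2-yl, methoxymethyl, methoxycarbonyloxy and 3-furyl. The other partner stays the same throughout. It is the diazo compound `[N-]=[N+]=Cc1ccccc1`.

I write out one member to get the atoms in front of me. The ethoxy member is `c1ccc([CH:5]=[N+:7]=[N-:9])cc1.CCOC[C:2]#[CH:3]>>CCOC[C:2]1=[CH:3][N:9]=[N:7][C@@H:5]1c1ccccc1`. Now I read the labels. C5 is the diazo carbon. It carries one hydrogen and the benzene ring. N7 is the middle nitrogen and N9 the end nitrogen. C3 is the alkyne carbon with the hydrogen. C2 is the inner alkyne carbon, and the methylene hangs on it. These labels serve all five members.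

Which bonds must form? Two of them. C5-C2 forms, and N9-C3 forms. The atoms C5, N7, N9, C3 and C2 make up a ring of five atoms at the transition state. As drawn, C5-N7 drops to a single bond. C2-C3 goes from triple to double as drawn. I walk round the product ring to check. C5 is bonded to N7 and C2, C2 is double-bonded to C3, C3 is bonded to N9, and N9 is double-bonded to N7. C5 keeps its hydrogen and its benzene ring. C2 keeps the methylene. So the carbon with the benzene ring stands right beside the carbon with the methylene. C3 keeps its hydrogen and stands beside N9. Every member has this same ring of five at the transition state, and the same two new bonds.

Now the other four alkynes, in the order I named the groups: `[CH:3]#[C:2]Cc1ncco1`, `[CH:3]#[C:2]CCOC`, `[CH:3]#[C:2]COC(=O)OC` and `[CH:3]#[C:2]Cc1ccoc1`. I look at where the change sits. Each group is attached to the methylene, and the methylene is attached to C2. So the varied group stands on a carbon outside the forming ring. None of the five touches a reacting atom directly.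

I sort them by what is drawn. Ethoxy and methoxycarbonyloxy reach the methylene through an oxygen. In ethoxy that oxygen carries an ethyl group. In methoxycarbonyloxy it carries a carbonyl carbon with a methoxy group on it. The other three reach the methylene through a carbon. Methoxymethyl is an open chain: a second methylene, then the oxygen, then a methyl group. Oxazol-2-yl and 3-furyl each bring a ring of five atoms. In oxazol-2-yl the attached carbon sits between the ring nitrogen and the ring oxygen. In 3-furyl the attached carbon has no bond to the ring oxygen. That gives me three open chains and two rings.

I have three questions. How high is each barrier? What do the two new bonds look like at the saddle point? What else changes from member to member alongside the barrier? I take them one at a time.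

I need energies now. One convention holds from here on: energies are given in electronic energy at ωB97M-V/def2-TZVP//B3LYP-D3(BJ)/def2-SVP in the gas phase and a barrier is counted from the separated molecules, unless something else is named. I line the five up, in rising order of the barrier in electronic energy above the separated molecules at ωB97M-V/def2-TZVP//B3LYP-D3(BJ)/def2-SVP in the gas phase: the oxazol-2-yl member, 13.4 kcal/mol, and the ethoxy member, 14.1 kcal/mol, and the methoxycarbonyloxy member, 14.3 kcal/mol, about the same; the 3-furyl member, 16.2 kcal/mol; the methoxymethyl member, 18.4 kcal/mol. That ladder spans a range of 5.0 kcal/mol between the lowest and the highest value of the barrier in electronic energy above the separated molecules at ωB97M-V/def2-TZVP//B3LYP-D3(BJ)/def2-SVP in the gas phase in the series.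

Now the two new bonds at the saddle point. By bond order is meant the Wiberg bond order in the IAO basis, at B3LYP-D3(BJ)/def2-SVP. Where on the path does the saddle point stand? The transition state is early in all five members. I take the ethoxy member and look at it closely. Its optimised structure has lengths of 2.24 Å for C5-C2 and 2.27 Å for N9-C3 at the transition state of the ethoxy member. How far has each bond come there? C5-C2 stands at 29% of its change in bond order, and N9-C3 stands at 25% of its change in bond order. C5-C2 and N9-C3 are about equally far along at the transition state of the ethoxy member.

I turn to the open chain with the second methylene. The saddle point of that member has lengths of 2.28 Å for C5-C2 and 2.23 Å for N9-C3 at the transition state of the methoxymethyl member. Again I ask how far each bond has come. C5-C2 stands at 29% of its change in bond order, and N9-C3 stands at 26% of its change in bond order. At the transition state of the methoxymethyl member, C5-C2 and N9-C3 are about equally far along. The remaining three members carry lengths of 2.26 Å for C5-C2 and 2.25 Å for N9-C3 at the transition state of the oxazol-2-yl member, lengths of 2.26 Å for C5-C2 and 2.24 Å for N9-C3 at the transition state of the 3-furyl member and lengths of 2.27 Å for C5-C2 and 2.25 Å for N9-C3 at the transition state of the methoxycarbonyloxy member.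

That leaves the energy of the whole step, from the separate molecules to the closed ring. I go through the groups in the order I named them. The ethoxy alkyne gives a reaction energy for the ethoxy member of -54.9 kcal/mol in electronic energy between the separate, relaxed molecules of the two sides at ωB97M-V/def2-TZVP//B3LYP-D3(BJ)/def2-SVP in the gas phase. Next stands a reaction energy for the oxazol-2-yl member of -55.9 kcal/mol in electronic energy between the separate, relaxed molecules of the two sides at ωB97M-V/def2-TZVP//B3LYP-D3(BJ)/def2-SVP in the gas phase. The chain with the second methylene has a reaction energy for the methoxymethyl member of -54.0 kcal/mol in electronic energy between the separate, relaxed molecules of the two sides at ωB97M-V/def2-TZVP//B3LYP-D3(BJ)/def2-SVP in the gas phase. The group with the carbonyl carbon brings a reaction energy for the methoxycarbonyloxy member of -56.9 kcal/mol in electronic energy between the separate, relaxed molecules of the two sides at ωB97M-V/def2-TZVP//B3LYP-D3(BJ)/def2-SVP in the gas phase. Last I take the furan ring, with a reaction energy for the 3-furyl member of -54.7 kcal/mol in electronic energy between the separate, relaxed molecules of the two sides at ωB97M-V/def2-TZVP//B3LYP-D3(BJ)/def2-SVP in the gas phase.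

Does the reaction energy go along with the barrier here?

Among the five members, in every pair that differs in both, the lower barrier in electronic energy above the separated molecules at ωB97M-V/def2-TZVP//B3LYP-D3(BJ)/def2-SVP in the gas phase goes with the lower reaction energy between the separate, relaxed molecules of the two sides; in three further pairs the barrier differs though the reaction energy does not.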